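Question: for the fragmentation `C[C@@H:1]([CH:6]=O)[CH:9](O)[OH:2]>>C/[CH:1]=[CH:9]\O.O=[CH:6][OH:2]`, how high is the barrier of the step, and what does each level of theory applied to the same set of optimised structures give for it?

Start with the groups around the reacting atoms in `C[C@@H:1]([CH:6]=O)[CH:9](O)[OH:2]`. C1 is a stereocentre that carries a methyl group, a hydrogen, the aldehyde carbon C6 and the carbon C9. C9 bears two hydroxyl groups, and one of them holds O2. C6 is doubly bonded to its own oxygen and carries one hydrogen. O2 and C6 are thus three bonds away from each other by way of C9 and C1.

The products tell which bonds change. In `O=[CH:6][OH:2]`, formic acid, O2 with its hydrogen is attached to C6, so C6-O2 forms. C6 has left C1, so C1-C6 breaks. O2 has left C9, so C9-O2 breaks. In the enol `C/[CH:1]=[CH:9]\O`, C9 keeps its other hydroxyl group, and C9-C1 rises to a double bond. One bond forms and two bonds break. At the saddle point the reacting atoms C1, C6, O2 and C9 form a ring of four atoms.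

What remains open is a matter of energy. How high is the saddle point above the starting minimum? What energy separates the minima at the two ends? By how much does each answer differ from level to level? The saddle point and the minima on both sides were optimised at B3LYP-D3(BJ)/def2-SVP; every other level is a single point on those structures. As a convention, what follows is electronic energy at B3LYP-D3(BJ)/def2-SVP in the gas phase wherever nothing else is named, with each barrier counted from the minimum at the reactant end of the path.

At the geometry's own level the step has a barrier in electronic energy above the minimum at the reactant end of the path at B3LYP-D3(BJ)/def2-SVP in the gas phase that comes to 52.0 kcal/mol. Between the two ends there is a reaction energy in electronic energy between the minima at the two ends of the path at B3LYP-D3(BJ)/def2-SVP in the gas phase that comes to -0.7 kcal/mol.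

Next comes the same level stripped of its dispersion term, which yields a barrier in electronic energy above the minimum at the reactant end of the path at B3LYP/def2-SVP//B3LYP-D3(BJ)/def2-SVP in the gas phase that comes to 52.1 kcal/mol. As to that term, at B3LYP-D3(BJ)/def2-SVP, in electronic energy, the D3(BJ) dispersion term moves the barrier, counted from the minimum at the reactant end of the path, by 0.1 kcal/mol, which counts as about the same. The accompanying result for the two ends is a reaction energy in electronic energy between the minima at the two ends of the path at B3LYP/def2-SVP//B3LYP-D3(BJ)/def2-SVP in the gas phase that comes to -3.4 kcal/mol.

The second single point is M06-2X/def2-TZVP, and the calculation finds a barrier in electronic energy above the minimum at the reactant end of the path at M06-2X/def2-TZVP//B3LYP-D3(BJ)/def2-SVP in the gas phase that comes to 58.1 kcal/mol. For the comparison, set against B3LYP-D3(BJ)/def2-SVP, M06-2X/def2-TZVP//B3LYP-D3(BJ)/def2-SVP raises the barrier, counted from the minimum at the reactant end of the path, by 6.1 kcal/mol, both in electronic energy in the gas phase. Here the two ends are separated by a reaction energy in electronic energy between the minima at the two ends of the path at M06-2X/def2-TZVP//B3LYP-D3(BJ)/def2-SVP in the gas phase that comes to 3.0 kcal/mol.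

The third single point is ωB97M-V/def2-TZVP, with a barrier in electronic energy above the minimum at the reactant end of the path at ωB97M-V/def2-TZVP//B3LYP-D3(BJ)/def2-SVP in the gas phase that comes to 55.7 kcal/mol. For the two ends it returns a reaction energy in electronic energy between the minima at the two ends of the path at ωB97M-V/def2-TZVP//B3LYP-D3(BJ)/def2-SVP in the gas phase that comes to 2.9 kcal/mol. Finally, set against B3LYP-D3(BJ)/def2-SVP, ωB97M-V/def2-TZVP//B3LYP-D3(BJ)/def2-SVP raises the barrier, counted from the minimum at the reactant end of the path, by 3.7 kcal/mol, both in electronic energy in the gas phase.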